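The forecaster could see the structures, the bonds that change, the level, the medium and the question. It could see no number of the calculation. I start from the same place, with the step as drawn: `C/[N:8]=[C:2](C)/[CH:4]=[C:6](/C(F)(F)F)[CH3:3]>>C[NH:8]/[C:2](C)=[CH:4]\[C:6](C(F)(F)F)=[CH2:3]`.

As drawn, from left to right, this step is a [1,5] sigmatropic shift of hydrogen from a methyl group, cis to the imine carbon and facing the lone pair of nitrogen, to the nitrogen of a 1-azadiene, giving a dienamine.

I read the left side atom by atom. C3 is a methyl carbon on C6, and it carries H3. C6 also bears the trifluoromethyl group. C6 is double-bonded to C4. C4 is joined to C2 by a single bond. C2 bears a methyl group and is double-bonded to N8. N8 bears a methyl group of its own and carries no hydrogen.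

Now the right side. The former H3 sits on N8, and C3 is a methylene end. I write the changes down one at a time. H3-C3 breaks. H3-N8 forms. C3-C6 rises to a double bond. C6-C4 drops to a single bond. C4-C2 rises to a double bond. C2-N8 drops to a single bond. That settles the bookkeeping, and I commit to it.

Next comes the forecaster's reasoning, before any number. The forecaster reasoned that the open chain should give up an extended shape to close a cyclic array. It reasoned that the carbon-hydrogen bond should be largely broken at the transition state. The forecaster argued that the nitrogen terminus should accept hydrogen better than a carbon terminus would. It thought that the trifluoromethyl group should help release the hydrogen on C3. The forecaster assumed that organising the cycle should cost entropy and raise the barrier slightly. The forecaster concluded with one figure for the barrier. The forecaster judged that the product should be well conjugated and the step close to thermoneutral. It inferred that the transition state should be central. The forecaster pictured the hydrogen roughly equidistant between C3 and N8. It guessed a length for each of these two bonds.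

Now I turn to the calculation, and I go to the saddle point. The optimised structure there has a single imaginary frequency of 1762i cm-1. I look at what moves in that mode. Of the stretching of the two forming and breaking bonds in the imaginary mode, H3-N8 makes up 53%.

What happens to the bond that breaks? The path opens with an H3-C3 distance of 1.10 Å at the reactant end of the path. The saddle point has an H3-C3 distance of 1.39 Å at the transition state. The forecast of 1.40 Å for H3-C3 proved 0.01 Å too long, which counts as a hit.

I go on to the bond that forms. My yardstick is an H3-N8 distance of 1.02 Å at the product end of the path. The saddle point has an H3-N8 distance of 1.32 Å at the transition state. The forecast of 1.33 Å for H3-N8 proved 0.01 Å too long, which counts as a hit.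

How far has each bond come at the saddle point? I need a scale for that. By bond order is meant the Wiberg bond order in the IAO basis, by charge the IAO charge, at B3LYP-D3(BJ)/def2-SVP. I begin with the migrating hydrogen. H3-N8 stands at 50% of its change in bond order at the transition state. H3-C3 stands at 53% of its change in bond order. The two forming and breaking bonds have made 52% of their change in bond order on average.

I check the chain between the two ends. The saddle point has a bond order of 1.30 for C3-C6 and a bond order of 1.27 for C4-C2. Next along the chain come a bond order of 1.50 for C6-C4 and a bond order of 1.54 for C2-N8. I note a synchronicity of 0.97 at the transition state. H3-C3 and H3-N8 are about equally far along at the transition state. Along the path the bonds change in one stage. The blind forecast that the transition state would be central holds: the transition state is central.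

One question remains: how high is the climb? For the energies, energies are given in free energy (harmonic, 1 atm) at ωB97X-D/def2-SVP//B3LYP-D3(BJ)/def2-SVP in the gas phase and a barrier is counted from the reactant at its lowest located minimum, unless something else is named. I fix the two ends of the step before anything else. The step has a 3.2 kcal/mol reaction energy between the reactant and the product, each at its lowest located minimum, in free energy (harmonic, 1 atm) at ωB97X-D/def2-SVP//B3LYP-D3(BJ)/def2-SVP in the gas phase.

What does a continuum medium do to the climb? I try the polar one. At B3LYP-D3(BJ)/def2-SVP, in electronic energy, the SMD (solvation model based on density) continuum model of acetonitrile in place of the gas phase moves the barrier, counted from the reactant at its lowest located minimum, by 0.2 kcal/mol: the two values count as about the same. I try the other one. At B3LYP-D3(BJ)/def2-SVP, in electronic energy, the SMD (solvation model based on density) continuum model of toluene in place of the gas phase moves the barrier, counted from the reactant at its lowest located minimum, by 0.2 kcal/mol: the two values count as about the same.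

Now the height itself, method by method. On the geometries optimised at B3LYP-D3(BJ)/def2-SVP, the saddle point's and those of the minima on both sides, the barrier in free energy (harmonic, 1 atm) above the reactant at its lowest located minimum in the gas phase comes to 23.0 kcal/mol at B3LYP-D3(BJ)/def2-SVP, 27.3 kcal/mol at B3LYP/6-31G(d), 26.8 kcal/mol at B3LYP-D3(BJ)/6-31G(d), 24.6 kcal/mol at B3LYP-D3(BJ)/def2-TZVP and 24.6 kcal/mol at ωB97X-D/def2-SVP. The blind forecast of 32.0 kcal/mol for the barrier in free energy (harmonic, 1 atm) above the reactant at its lowest located minimum at ωB97X-D/def2-SVP//B3LYP-D3(BJ)/def2-SVP in the gas phase proved 7.4 kcal/mol too high.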